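Let us look at what sits on the reacting atoms in `[CH:2]#[N+:1][CH2-:9].C[Si](C)(C)OC[C:8]#[CH:6]>>C[Si](C)(C)OC[C:8]1=[CH:6][CH:2]=[N:1][CH2:9]1`. C2 carries one hydrogen and is bound to N1, which has a positive formal charge. N1 also holds C9, a methylene end with a negative formal charge. In the other molecule C6 is the terminal alkyne carbon with its hydrogen. C8 carries the trimethylsilyloxymethyl group. Two bonds must form, C2-C6 and C9-C8, and the product as drawn has a five-membered ring with that group still on C8. The step drawn here, read from left to right, is a 1,3-dipolar cycloaddition of a nitrile ylide to an alkyne.

What height should we write beside this step? The forecaster reasoned that the dipole bends easily toward the geometry the ring needs. It reasoned that the high-lying occupied orbital of the dipole interacts strongly with the empty orbital of the alkyne. The forecaster expected these two points to keep the barrier low. The silyloxymethyl group should do little electronically. The forecaster expected C9 arriving on that substituted carbon to cost a little. For the end of the step we would expect a strongly negative reaction energy. The forecaster reasoned that two pi bonds go and two new carbon-carbon sigma bonds come. It argued that one of those pi bonds belongs to a high-energy dipole. It thought that the ring keeps an extra double bond in conjugation.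

Now we need an energy on the board. What follows is electronic energy at ωB97M-V/def2-TZVP on geometries from B3LYP-D3(BJ)/def2-SVP in the gas phase wherever nothing else is named, with each barrier counted from the separated molecules. The calculation finds a barrier in electronic energy above the separated molecules at ωB97M-V/def2-TZVP//B3LYP-D3(BJ)/def2-SVP in the gas phase that comes to 7.6 kcal/mol. On the height of this saddle point, the blind forecast of 7.5 kcal/mol for the barrier in electronic energy above the separated molecules at ωB97M-V/def2-TZVP//B3LYP-D3(BJ)/def2-SVP in the gas phase was 0.1 kcal/mol too low, which counts as a hit.

We can start the count elsewhere too. The two partners form a complex, a minimum of its own at the reactant end of the path. From that minimum we have a barrier in electronic energy above the complex of the two partners at ωB97M-V/def2-TZVP//B3LYP-D3(BJ)/def2-SVP in the gas phase that comes to 12.2 kcal/mol. How far apart do the two zeros lie at the geometry's own level? Counted from the complex of the two partners the barrier in electronic energy at B3LYP-D3(BJ)/def2-SVP in the gas phase is 5.7 kcal/mol higher than counted from the separated molecules. The depth of the complex is no sharp number here: in a double-zeta basis close partners borrow each other's basis functions, and that lowers both the complex and the transition state by a few kcal/mol against the separated molecules.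

Let us now keep the geometries fixed and change only the method. With the saddle point and the minima on both sides kept as optimised at B3LYP-D3(BJ)/def2-SVP, the barrier in electronic energy above the separated molecules in the gas phase comes to 5.1 kcal/mol at B3LYP-D3(BJ)/def2-SVP, 3.5 kcal/mol at B3LYP-D3(BJ)/6-31G(d), 6.5 kcal/mol at B3LYP-D3(BJ)/def2-TZVP, 7.9 kcal/mol at M06-2X/def2-TZVP and 7.6 kcal/mol at ωB97M-V/def2-TZVP. We take the shifts against the geometry's own level one by one. In electronic energy in the gas phase, the change from B3LYP-D3(BJ)/def2-SVP to B3LYP-D3(BJ)/6-31G(d)//B3LYP-D3(BJ)/def2-SVP lowers the barrier, counted from the separated molecules, by 1.6 kcal/mol. Next, in electronic energy in the gas phase, the change from B3LYP-D3(BJ)/def2-SVP to B3LYP-D3(BJ)/def2-TZVP//B3LYP-D3(BJ)/def2-SVP raises the barrier, counted from the separated molecules, by 1.4 kcal/mol. Likewise, in electronic energy in the gas phase, the change from B3LYP-D3(BJ)/def2-SVP to M06-2X/def2-TZVP//B3LYP-D3(BJ)/def2-SVP raises the barrier, counted from the separated molecules, by 2.8 kcal/mol.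

Last, we carry the same saddle point through four continuum media. Going from the gas phase to a conductor-like polarizable continuum model of acetonitrile at B3LYP-D3(BJ)/def2-SVP, in electronic energy, raises the barrier, counted from the separated molecules, by 1.7 kcal/mol. For the second model of that medium, going from the gas phase to the SMD (solvation model based on density) continuum model of acetonitrile at B3LYP-D3(BJ)/def2-SVP, in electronic energy, raises the barrier, counted from the separated molecules, by 1.1 kcal/mol. Then we change the medium, and going from the gas phase to a conductor-like polarizable continuum model of toluene at B3LYP-D3(BJ)/def2-SVP, in electronic energy, moves the barrier, counted from the separated molecules, by 0.9 kcal/mol, which counts as about the same. For its second model, going from the gas phase to the SMD (solvation model based on density) continuum model of toluene at B3LYP-D3(BJ)/def2-SVP, in electronic energy, moves the barrier, counted from the separated molecules, by 0.6 kcal/mol, which counts as about the same.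

Now to where the step leads. We write down a -92.3 kcal/mol reaction energy in electronic energy between the minima at the two ends of the path at ωB97M-V/def2-TZVP//B3LYP-D3(BJ)/def2-SVP in the gas phase. We also have a -88.5 kcal/mol reaction energy in electronic energy between the minima at the two ends of the path at B3LYP-D3(BJ)/def2-SVP in the gas phase. We finish on a -96.9 kcal/mol reaction energy in electronic energy between the separate, relaxed molecules of the two sides at ωB97M-V/def2-TZVP//B3LYP-D3(BJ)/def2-SVP in the gas phase. The blind forecast of -76.0 kcal/mol for the reaction energy in electronic energy between the separate, relaxed molecules of the two sides at ωB97M-V/def2-TZVP//B3LYP-D3(BJ)/def2-SVP in the gas phase was 20.9 kcal/mol too high.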